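`F[Si:2](F)(F)[CH2:8]/[CH:4]=[CH:9]/Oc1ccccc1`

Start with what the drawing itself can vouch for. A trifluorosilyl group stands on the methylene carbon C8, C8 is joined to C4, C4 carries a double bond to C9, and C9 bears a phenoxy group. The step as drawn is `F[Si:2](F)(F)[CH2:8]/[CH:4]=[CH:9]/Oc1ccccc1>>F[Si:2](F)(F)[C@@H:9](Oc1ccccc1)[CH:4]=[CH2:8]`. The step drawn here, read from left to right, is a 1,3-silyl shift of an allylsilane. Si2-C8 breaks and Si2-C9 forms in this one step. C8-C4 rises to a double bond, and C4-C9 drops to a single bond. In the product, C9 holds the silicon, the phenoxy group and a vinyl group.

What has to be known before any energy can be trusted as a number? To begin with, where the structures came from. The saddle point and the minima on both sides were optimised at B3LYP-D3(BJ)/def2-SVP, and every other level here is a single point on those geometries. The setting, unless another is named: electronic energy, B3LYP-D3(BJ)/def2-SVP, the gas phase; a barrier is measured from the reactant at its lowest located minimum.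

How high is the saddle point? The geometry's own level puts the climb at a 50.8 kcal/mol barrier at B3LYP-D3(BJ)/def2-SVP in the gas phase, in electronic energy, above the reactant at its lowest located minimum. But what does one value at one level really tell us, and what do the other levels give for this same saddle point? Staying with the same basis set, the calculation returns a 52.2 kcal/mol barrier at B3LYP/def2-SVP//B3LYP-D3(BJ)/def2-SVP in the gas phase, in electronic energy, above the reactant at its lowest located minimum. With another basis set, the figure is a 51.6 kcal/mol barrier at B3LYP-D3(BJ)/6-31G(d)//B3LYP-D3(BJ)/def2-SVP in the gas phase, in electronic energy, above the reactant at its lowest located minimum. Turning to a second functional, there is a 52.2 kcal/mol barrier at ωB97X-D/6-311+G(d,p)//B3LYP-D3(BJ)/def2-SVP in the gas phase, in electronic energy, above the reactant at its lowest located minimum. Its other basis set yields a 51.8 kcal/mol barrier at ωB97X-D/def2-TZVP//B3LYP-D3(BJ)/def2-SVP in the gas phase, in electronic energy, above the reactant at its lowest located minimum.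

A sceptic also asks about the two ends of the step: how do the minima stand to each other? The geometry's own level assigns a reaction energy of 8.7 kcal/mol at B3LYP-D3(BJ)/def2-SVP in the gas phase, in electronic energy, between the reactant and the product, each at its lowest located minimum. Next in the same order comes a reaction energy of 10.0 kcal/mol at B3LYP/def2-SVP//B3LYP-D3(BJ)/def2-SVP in the gas phase, in electronic energy, between the reactant and the product, each at its lowest located minimum. The third entry is a reaction energy of 7.8 kcal/mol at B3LYP-D3(BJ)/6-31G(d)//B3LYP-D3(BJ)/def2-SVP in the gas phase, in electronic energy, between the reactant and the product, each at its lowest located minimum. The last two are a reaction energy of 7.9 kcal/mol at ωB97X-D/6-311+G(d,p)//B3LYP-D3(BJ)/def2-SVP in the gas phase, in electronic energy, between the reactant and the product, each at its lowest located minimum and a reaction energy of 8.0 kcal/mol at ωB97X-D/def2-TZVP//B3LYP-D3(BJ)/def2-SVP in the gas phase, in electronic energy, between the reactant and the product, each at its lowest located minimum.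

Back at the saddle point, one question remains open: how big is each gap to the geometry's own level, and in which direction? Taking the levels in the same order, from B3LYP-D3(BJ)/def2-SVP to B3LYP/def2-SVP//B3LYP-D3(BJ)/def2-SVP the barrier, counted from the reactant at its lowest located minimum, rises by 1.4 kcal/mol; both barriers are in electronic energy in the gas phase. For the next single point, from B3LYP-D3(BJ)/def2-SVP to B3LYP-D3(BJ)/6-31G(d)//B3LYP-D3(BJ)/def2-SVP the barrier, counted from the reactant at its lowest located minimum, moves by 0.8 kcal/mol, which counts as about the same; both barriers are in electronic energy in the gas phase. With the second functional, from B3LYP-D3(BJ)/def2-SVP to ωB97X-D/6-311+G(d,p)//B3LYP-D3(BJ)/def2-SVP the barrier, counted from the reactant at its lowest located minimum, rises by 1.4 kcal/mol; both barriers are in electronic energy in the gas phase. For its other basis set, from B3LYP-D3(BJ)/def2-SVP to ωB97X-D/def2-TZVP//B3LYP-D3(BJ)/def2-SVP the barrier, counted from the reactant at its lowest located minimum, moves by 1.0 kcal/mol, which counts as about the same; both barriers are in electronic energy in the gas phase.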